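Picture what the forecaster had on the desk: two drawn molecules, the drawn adduct, the list of bonds that change, and the method that would later be used. What was missing? Every number. No energy, no length, no bond order.

Let us look at the same drawings. Partner A is `Br[c:6]1[cH:5][cH:4]o[cH:3]1`, which bears C3, C4, C5 and C6, and partner B is `O=C/[CH:7]=[CH:2]/Cl`, which bears C2 and C7. Partner A is a five-membered ring with one oxygen in it, and bromine stands on C6. C3 and C4 are the two ring carbons next to that oxygen. Partner B has a formyl group on C7 and chlorine on C2. In the product, `O=C[C@H:7]1[C@H:2](Cl)[C@@H:4]2[CH:5]=[C:6](Br)[C@H:3]1O2`, the ring oxygen has become a bridge. What has to happen on the way? C4-C2 forms and C3-C7 forms. C5-C6 rises to a double bond, while C2-C7, C3-C6 and C4-C5 drop to single bonds. The whole change, with labels, is `Br[c:6]1[cH:5][cH:4]o[cH:3]1.O=C/[CH:7]=[CH:2]/Cl>>O=C[C@@H:7]1[C@@H:3]2O[C@@H:4]([CH:5]=[C:6]2Br)[C@H:2]1Cl`.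

How did the reasoning toward a barrier go? The forecaster reasoned that partner A would be a weak donor because it gives up its cyclic conjugation on reacting. It thought that bromine on C6 would pull density out of the four-carbon unit and should push the barrier up further. The forecaster judged that the formyl-bearing carbon would end up next to the bromine-bearing side, and it thought that this was not the pairing that the polarisation would choose. For these reasons the forecaster expected a barrier somewhat above that of a plain pair of this kind.

And the two new bonds? The forecaster argued that the formyl group would draw density from the double bond of partner B, so that C2 should be the electrophilic end. It expected the bond to C2 to be the shorter of the two at the saddle point, and it expected the bond to C7 to be the longer one. What about the look of the transition state as a whole? The forecaster thought that the cyclic conjugation would be only partly lost there and that the forming bonds would still be long, so it guessed a central structure.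

Now to the calculation, beginning with geometry. The reacting atoms form a ring of six atoms at the saddle point, in the exo arrangement with the formyl group s-cis to the C2-C7 double bond, and the optimised structure has a single imaginary frequency of 517i cm-1. Where does the bond to C2 stand? The saddle point shows C4-C2 measuring 1.97 Å at the transition state. On this length, the forecast of 2.15 Å for C4-C2 is 0.18 Å longer than the calculated value. Turn to the other new bond and you find C3-C7 measuring 2.33 Å. The forecast of 2.35 Å for C3-C7 is 0.02 Å longer than the calculated value and counts as a hit.

Lengths are one measure; how much bonding is there already? A word on definitions is needed here: bond orders are Wiberg bond orders in the IAO basis and charges are IAO charges, at B3LYP-D3(BJ)/def2-SVP. By that measure C4-C2 has made 54% of its change in bond order at the transition state, and C3-C7 has made 33% of its change in bond order. Over both bonds, the two forming bonds have made 44% of their change in bond order on average. As to where on the way the saddle point lies, the blind forecast that the transition state would be central holds: this is a central transition state.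

Charge moves as well: partner A has given up 0.20 e of charge at the transition state.

How high is the climb? Before any energy you need the convention: the level is ωB97M-V/def2-TZVP//B3LYP-D3(BJ)/def2-SVP in the gas phase and the energies are given in electronic energy, unless something else is named; a barrier is counted from the separated molecules. At the level of the geometry you can take the barrier apart, and the 20.2 kcal/mol of electronic energy to distort partner A, the 16.3 kcal/mol of electronic energy to distort partner B and the electronic interaction energy of -20.7 kcal/mol between them add up to the barrier of 15.8 kcal/mol in electronic energy above the separated molecules at B3LYP-D3(BJ)/def2-SVP in the gas phase. With the energies of the convention, the calculation finds a reaction energy of -14.9 kcal/mol in electronic energy between the separate, relaxed molecules of the two sides at ωB97M-V/def2-TZVP//B3LYP-D3(BJ)/def2-SVP in the gas phase. For the climb itself it arrives at a barrier of 19.7 kcal/mol in electronic energy above the separated molecules at ωB97M-V/def2-TZVP//B3LYP-D3(BJ)/def2-SVP in the gas phase. Against that number, the blind forecast of 23.0 kcal/mol for the barrier in electronic energy above the separated molecules at ωB97M-V/def2-TZVP//B3LYP-D3(BJ)/def2-SVP in the gas phase lies 3.3 kcal/mol over the calculated value.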